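In `CC(C)(C)/[CH:2]=[CH:1]/[CH2:8][S@@+:3](C)[CH2-:4]>>CC(C)(C)[C@@H:2]([CH2:4][S:3]C)[CH:1]=[CH2:8]`, the bond C2-C4 has to be made and the bond C8-S3 has to be broken. As drawn, from left to right, this step is a [2,3]-sigmatropic rearrangement of an allylic sulfonium or ammonium ylide. The reactant `[CH2-:4][S@+:3](C)[CH2:8]/[CH:1]=[CH:2]/C(C)(C)C` is a neutral molecule with two formal charges on neighbouring atoms: S3 carries the positive charge and C4, a methylene carbon, the negative one. S3 bears three carbons, namely C4, a methyl group and the methylene carbon C8, and it is a stereocentre as drawn. C8 is joined to C1, and C1 is double-bonded to C2 with trans geometry; C2 carries a tert-butyl group. At the saddle point the reacting atoms C2, C1, C8, S3 and C4 form a ring of five atoms. C2-C4 forms at the alkene carbon that bears the tert-butyl group, C1-C8 rises to a double bond and C2-C1 drops to a single bond. The product `[CH2:8]=[CH:1][C@H:2]([CH2:4][S:3]C)C(C)(C)C` is an uncharged thioether: S3 now bears C4 and the methyl group, C8 is a terminal methylene, and C2 is a new stereocentre holding hydrogen, the tert-butyl group, C1 and C4. Barriers from the reactant at its lowest located minimum, in electronic energy, in the gas phase, on geometries optimised at B3LYP-D3(BJ)/def2-SVP. This step's barrier reads 1.9 kcal/mol at B3LYP-D3(BJ)/def2-SVP and 3.9 kcal/mol at B3LYP-D3(BJ)/def2-TZVP, a move by +2.0 kcal/mol. The moves of 67 steps computed alike in its class have the median +1.5 kcal/mol; eight of ten of those steps lie between -0.1 kcal/mol and +2.3 kcal/mol: this step lies inside that span. The median move of the class, +1.5 kcal/mol, falls short of the allowance in size, so the allowance weighs more; on a next step computed alike the B3LYP-D3(BJ)/def2-SVP barrier and the class's median together estimate the barrier that B3LYP-D3(BJ)/def2-TZVP would give, allowance 1.6 kcal/mol: the sum lay that near in eight of ten or more of the steps counted. The bare distance between this step's two barriers is 2.0 kcal/mol; the sum with the median is 3.4 kcal/mol, 0.5 kcal/mol the distance left: within the allowance. The 67 steps counted include this step.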